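`C[N-:7][N+:5]#[C:4]C(F)(F)F.CS[C:8]#[CH:6]`

Let us draw the ring in which the bonds change: at the saddle point the reacting atoms C4, N5, N7, C6 and C8 close a ring of five atoms. One partner is `C[N-:7][N+:5]#[C:4]C(F)(F)F`. In it C4 carries the trifluoromethyl group and is drawn with a triple bond to N5, and N7 carries a methyl group and the formal negative charge. The other partner is `CS[C:8]#[CH:6]`, an alkyne in which C8 holds the methylthio group and C6 holds a hydrogen. Two bonds form: C4-C8 forms and N7-C6 forms. The drawing of the product `CS[c:8]1[c:4](C(F)(F)F)[n:5][n:7](C)[cH:6]1` then shows a five-membered ring with the methylthio group next to the trifluoromethyl group.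

So much we read off the board. How high is the climb from the two free molecules to this saddle point? And how much does that number depend on the level that is asked?

Here we need a convention for the energies: the level is B3LYP-D3(BJ)/def2-SVP in the gas phase and the energies are given in electronic energy, unless something else is named; a barrier is counted from the separated molecules. The saddle point and the minima on both sides were optimised there, and every other level is a single point on those structures.

At the geometry's own level we write down a 3.1 kcal/mol barrier in electronic energy above the separated molecules at B3LYP-D3(BJ)/def2-SVP in the gas phase. For the whole step the same calculation yields a reaction energy of -114.5 kcal/mol in electronic energy between the separate, relaxed molecules of the two sides at B3LYP-D3(BJ)/def2-SVP in the gas phase.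

Now we go through the other levels by name, one after another. The next entry on the board is a 5.2 kcal/mol barrier in electronic energy above the separated molecules at M06-2X/6-31G(d)//B3LYP-D3(BJ)/def2-SVP in the gas phase. Against the geometry's own level, in electronic energy in the gas phase, the change from B3LYP-D3(BJ)/def2-SVP to M06-2X/6-31G(d)//B3LYP-D3(BJ)/def2-SVP raises the barrier, counted from the separated molecules, by 2.1 kcal/mol.

Then we turn to the two levels that share a functional and differ in basis set. With the basis set of the geometry we find a 2.8 kcal/mol barrier in electronic energy above the separated molecules at PBE0-D3(BJ)/def2-SVP//B3LYP-D3(BJ)/def2-SVP in the gas phase. As for the shift, in electronic energy in the gas phase, the change from B3LYP-D3(BJ)/def2-SVP to PBE0-D3(BJ)/def2-SVP//B3LYP-D3(BJ)/def2-SVP moves the barrier, counted from the separated molecules, by 0.3 kcal/mol, which counts as about the same.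

The other basis set brings a 5.5 kcal/mol barrier in electronic energy above the separated molecules at PBE0-D3(BJ)/def2-TZVP//B3LYP-D3(BJ)/def2-SVP in the gas phase. For this last entry, in electronic energy in the gas phase, the change from B3LYP-D3(BJ)/def2-SVP to PBE0-D3(BJ)/def2-TZVP//B3LYP-D3(BJ)/def2-SVP raises the barrier, counted from the separated molecules, by 2.4 kcal/mol.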